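At a glance the forecaster thought of a sigmatropic shift along a chain of six atoms, with the allyl group moving from sulfur to the end carbon of the vinyl group. Drawn with labels, the change is `CC(=O)c1ccc([C:3]([S:2][CH2:6][CH:5]=[CH2:1])=[CH2:4])cc1>>CC(=O)c1ccc([C:3](=[S:2])[CH2:4][CH2:1][CH:5]=[CH2:6])cc1`.

In the reactant, S2 is bonded to two carbons. One is C6, the start of an allyl chain that runs on to C5 and the end carbon C1. The other is C3, which also holds the aryl ring and is doubly bonded to the methylene carbon C4. The ring carries an acetyl group para to C3. In the product, C3 is a thiocarbonyl carbon, and the chain C4, C1, C5, C6 ends in a terminal double bond. To get there, C4-C1 forms and S2-C6 breaks. C3-S2 and C6-C5 each rise to a double bond, and C4-C3 and C5-C1 each drop to a single bond. On this path the six atoms C4, C3, S2, C6, C5 and C1 make a ring of boat shape at the transition state.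

The forecaster reasoned that sulfur would make the breaking bond long and weak, and that this would lower the barrier. It expected the aryl group on C3 to stabilise the radical or cationic character building on that atom and to speed the step somewhat. A boat should cost extra energy over a chair, since the two fragments would be eclipsed. The entropy cost of freezing the flexible chain into a cycle should come on top. The forecaster judged these items to give one estimate of the free-energy barrier.

The forecaster expected a stretched C4-C1 bond at the transition state. The forecaster expected S2-C6 to stretch from what should already be a long single bond. The new carbon-sulfur double bond should also be weak, which would leave the overall step close to neutral in energy. The forecaster reasoned that bond making and bond breaking should be equally advanced at the saddle point, and it concluded that the transition state should be central.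

Now to the calculation. The level is ωB97M-V/def2-TZVP//B3LYP-D3(BJ)/def2-SVP in the gas phase and the energies are given in free energy (harmonic, 1 M), unless something else is named; a barrier is counted from the reactant at its lowest located minimum. The saddle point has a single imaginary frequency of 383i cm-1, and the path has a single stage.

What a step costs is the question a chemist asks of it. This one has to clear a barrier of 32.4 kcal/mol in free energy (harmonic, 1 M) above the reactant at its lowest located minimum at ωB97M-V/def2-TZVP//B3LYP-D3(BJ)/def2-SVP in the gas phase. The blind forecast of 30.0 kcal/mol for the barrier in free energy (harmonic, 1 M) above the reactant at its lowest located minimum at ωB97M-V/def2-TZVP//B3LYP-D3(BJ)/def2-SVP in the gas phase was 2.4 kcal/mol too low. Comparing the thioketone with the starting sulfide, the calculation gives a reaction energy in free energy (harmonic, 1 M) between the separate, relaxed molecules of the two sides at ωB97M-V/def2-TZVP//B3LYP-D3(BJ)/def2-SVP in the gas phase that comes to -1.2 kcal/mol.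

On to the two bonds that carry the shift. On the carbon side the path finishes with a C4-C1 distance of 1.55 Å at the product end of the path, and the saddle point shows a C4-C1 distance of 2.18 Å at the transition state. The forecast of 2.25 Å for C4-C1 was 0.07 Å too long, which counts as a hit. The sulfur side starts from an S2-C6 distance of 1.84 Å at the reactant end of the path and reaches an S2-C6 distance of 2.41 Å at the transition state. The forecast of 2.45 Å for S2-C6 was 0.04 Å too long, which counts as a hit.

Next come the bonds themselves, and by bond order is meant the Wiberg bond order in the IAO basis, by charge the IAO charge, at B3LYP-D3(BJ)/def2-SVP. The optimised saddle point has C4-C1 with a bond order of 0.40 at the transition state and S2-C6 with a bond order of 0.42. Among the shifting double bonds it has C3-S2 with a bond order of 1.37 and C6-C5 with a bond order of 1.48, with C4-C3 with a bond order of 1.45 and C5-C1 with a bond order of 1.45 beside them.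

Charge shifts as well. Sulfur starts with 0.15 e on S2 at the reactant end of the path and comes to -0.06 e on S2 at the transition state. The methylene carbon shows -0.32 e on C4 at the reactant end of the path and then -0.25 e on C4 at the transition state.

The motion over the top can be read from the vibration. C4-C1 makes up 72% of the stretching of the two forming and breaking bonds in the imaginary mode, and S2-C6 makes up 28% of the stretching of the two forming and breaking bonds in the imaginary mode. C4-C1 has covered 41% of the way to its product bond order at the transition state, and S2-C6 has covered 57% of the way to its product bond order. The two forming and breaking bonds have made 49% of their change in bond order on average. As for the position of the transition state, the blind forecast that the transition state would be central holds: the saddle point is central.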